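`Cl/[CH:9]=[CH:7]\[CH:1]=[CH2:3].O=C1C=C(F)C(=O)[CH:6]=[CH:5]1`

Six carbon atoms, C3, C1, C7, C9, C6 and C5, make up the ring of reacting atoms at the saddle point, and every bond that changes lies on that ring. The diene `Cl/[CH:9]=[CH:7]\[CH:1]=[CH2:3]` carries a chlorine atom on C9 and ends in a methylene group at C3. Its partner is the quinone `O=C1C=C(F)C(=O)[CH:6]=[CH:5]1`, which has two ring double bonds: one bears a fluorine atom, the other, C5-C6, bears only hydrogen atoms and is the one that reacts. Two bonds form: C3-C5 closes at the methylene end of the diene and C9-C6 closes at the end that bears chlorine. Within the diene, C3-C1 drops to a single bond and C7-C9 drops to a single bond, while C1-C7 rises to a double bond. In the quinone, C5-C6 drops to a single bond. The product `O=C1C=C(F)C(=O)[C@H:6]2[C@H:9](Cl)[CH:7]=[CH:1][CH2:3][C@@H:5]12` therefore contains a new cyclohexene ring joined to the old ring along C5-C6, with the chlorine atom still on C9 next to the ring junction at C6. The saddle point has the endo shape.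

The geometries of the saddle point and of the minima on both sides were optimised at B3LYP-D3(BJ)/def2-SVP in the gas phase; each of the other four levels enters as a single-point energy on those geometries. How high is the barrier at the geometry's own level? What does each of the other levels do to that number? For the convention, what follows is electronic energy at B3LYP-D3(BJ)/def2-SVP in the gas phase wherever nothing else is named, with each barrier counted from the separated molecules. The approach of the two molecules to the saddle point costs a barrier of 11.4 kcal/mol in electronic energy above the separated molecules at B3LYP-D3(BJ)/def2-SVP in the gas phase.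

The shifts come in the order of the levels' names. With the same functional, set against B3LYP-D3(BJ)/def2-SVP, B3LYP-D3(BJ)/def2-TZVP//B3LYP-D3(BJ)/def2-SVP raises the barrier, counted from the separated molecules, by 4.3 kcal/mol, both in electronic energy in the gas phase. Turning to the second functional with its split-valence basis set, set against B3LYP-D3(BJ)/def2-SVP, M06-2X/6-31G(d)//B3LYP-D3(BJ)/def2-SVP raises the barrier, counted from the separated molecules, by 3.6 kcal/mol, both in electronic energy in the gas phase. With diffuse functions and an additional valence shell, set against B3LYP-D3(BJ)/def2-SVP, M06-2X/6-311+G(d,p)//B3LYP-D3(BJ)/def2-SVP raises the barrier, counted from the separated molecules, by 3.8 kcal/mol, both in electronic energy in the gas phase. Finally, set against B3LYP-D3(BJ)/def2-SVP, M06-2X/def2-TZVP//B3LYP-D3(BJ)/def2-SVP raises the barrier, counted from the separated molecules, by 6.7 kcal/mol, both in electronic energy in the gas phase.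

The barriers themselves stand in the same order. The first single point yields a barrier of 15.6 kcal/mol in electronic energy above the separated molecules at B3LYP-D3(BJ)/def2-TZVP//B3LYP-D3(BJ)/def2-SVP in the gas phase. Next comes a barrier of 15.0 kcal/mol in electronic energy above the separated molecules at M06-2X/6-31G(d)//B3LYP-D3(BJ)/def2-SVP in the gas phase. It is succeeded by a barrier of 15.1 kcal/mol in electronic energy above the separated molecules at M06-2X/6-311+G(d,p)//B3LYP-D3(BJ)/def2-SVP in the gas phase. The series closes with a barrier of 18.1 kcal/mol in electronic energy above the separated molecules at M06-2X/def2-TZVP//B3LYP-D3(BJ)/def2-SVP in the gas phase.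

What does the reaction energy come to at the geometry's own level and at the two triple-zeta levels? The optimisation level has a reaction energy in electronic energy between the separate, relaxed molecules of the two sides at B3LYP-D3(BJ)/def2-SVP in the gas phase that comes to -43.0 kcal/mol. The single point with the same functional gives a reaction energy in electronic energy between the separate, relaxed molecules of the two sides at B3LYP-D3(BJ)/def2-TZVP//B3LYP-D3(BJ)/def2-SVP in the gas phase that comes to -35.1 kcal/mol. The remaining triple-zeta single point returns a reaction energy in electronic energy between the separate, relaxed molecules of the two sides at M06-2X/def2-TZVP//B3LYP-D3(BJ)/def2-SVP in the gas phase that comes to -41.8 kcal/mol.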